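`C/[C:5](C1OCCO1)=[S+:2]\[O-:3].C[C:6]#[C:4]Br`

The ring in which the bonds change has five atoms at the saddle point of this step, namely C5, S2, O3, C6 and C4: `C/[C:5](C1OCCO1)=[S+:2]\[O-:3].C[C:6]#[C:4]Br>>C[C@:5]1(C2OCCO2)[S:2][O:3][C:6](C)=[C:4]1Br`.

The step drawn here, read from left to right, is a 1,3-dipolar cycloaddition of a sulfine (a thiocarbonyl oxide) to an alkyne.

Which bonds have to change? In the left-hand molecule, C5 carries a methyl group and a ring with two oxygen atoms, S2 bears the formal positive charge and O3 the formal negative one. In the other molecule, C6 carries a methyl group and C4 carries the bromine. Two bonds form, C5-C4 and O3-C6. C5-S2 drops to a single bond, and the triple bond C4-C6 is drawn as a double bond in the product. S2 and O3 stay joined, and C5 ends with four different neighbours.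

Where does the energy of this step come from? The saddle point and the minima on both sides were optimised at B3LYP-D3(BJ)/def2-SVP, and every other level here is a single point on those geometries. Unless something else is named, an energy here is an electronic energy at B3LYP-D3(BJ)/def2-SVP in the gas phase, and a barrier is counted from the separated molecules.

How far does the barrier differ from one level to another, and in which direction? What happens when only the basis set is changed, and what happens when the name of the method changes too? Take the four single points one at a time.

For the level without a dispersion term in its name, in electronic energy in the gas phase, the change from B3LYP-D3(BJ)/def2-SVP to B3LYP/6-31G(d)//B3LYP-D3(BJ)/def2-SVP raises the barrier, counted from the separated molecules, by 9.7 kcal/mol. With the basis set alone exchanged, in electronic energy in the gas phase, the change from B3LYP-D3(BJ)/def2-SVP to B3LYP-D3(BJ)/def2-TZVP//B3LYP-D3(BJ)/def2-SVP raises the barrier, counted from the separated molecules, by 7.9 kcal/mol. For the third single point, in electronic energy in the gas phase, the change from B3LYP-D3(BJ)/def2-SVP to M06-2X/def2-TZVP//B3LYP-D3(BJ)/def2-SVP raises the barrier, counted from the separated molecules, by 11.9 kcal/mol. For the fourth, in electronic energy in the gas phase, the change from B3LYP-D3(BJ)/def2-SVP to PBE0-D3(BJ)/def2-TZVP//B3LYP-D3(BJ)/def2-SVP raises the barrier, counted from the separated molecules, by 7.9 kcal/mol.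

How high, then, is the barrier at each level? With the saddle point and the minima on both sides kept as optimised at B3LYP-D3(BJ)/def2-SVP, the barrier in electronic energy above the separated molecules in the gas phase comes to 12.8 kcal/mol at B3LYP-D3(BJ)/def2-SVP, 22.5 kcal/mol at B3LYP/6-31G(d), 20.7 kcal/mol at B3LYP-D3(BJ)/def2-TZVP, 24.7 kcal/mol at M06-2X/def2-TZVP and 20.7 kcal/mol at PBE0-D3(BJ)/def2-TZVP.

Now the two ends of the step, taken in the same order of levels. The optimised minima carry a -69.4 kcal/mol reaction energy in electronic energy between the separate, relaxed molecules of the two sides at B3LYP-D3(BJ)/def2-SVP in the gas phase. The single points carry a -58.4 kcal/mol reaction energy in electronic energy between the separate, relaxed molecules of the two sides at B3LYP/6-31G(d)//B3LYP-D3(BJ)/def2-SVP in the gas phase and a -51.2 kcal/mol reaction energy in electronic energy between the separate, relaxed molecules of the two sides at B3LYP-D3(BJ)/def2-TZVP//B3LYP-D3(BJ)/def2-SVP in the gas phase. The remaining two carry a -57.0 kcal/mol reaction energy in electronic energy between the separate, relaxed molecules of the two sides at M06-2X/def2-TZVP//B3LYP-D3(BJ)/def2-SVP in the gas phase and a -58.8 kcal/mol reaction energy in electronic energy between the separate, relaxed molecules of the two sides at PBE0-D3(BJ)/def2-TZVP//B3LYP-D3(BJ)/def2-SVP in the gas phase.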